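`C=CC[N+:1](=[CH2:2])[O-:5].N#CC[CH:3]=[CH2:8]`

Two bonds have to be made here: C2-C3 forms and O5-C8 forms. The partners are `C=CC[N+:1](=[CH2:2])[O-:5]` and `N#CC[CH:3]=[CH2:8]`. C2 is the methylene carbon double-bonded to the positively charged N1, and O5 is the negatively charged oxygen on that same nitrogen. C3 and C8 are the two carbons of the alkene in the nitrile partner, and C8 is its terminal methylene end. As drawn, C2-N1 drops to a single bond and C3-C8 drops to a single bond. No bond is broken outright. The product `C=CC[N:1]1[CH2:2][C@H:3](CC#N)[CH2:8][O:5]1` is a five-membered ring, with the cyanomethyl group on C3 and the allyl group still on nitrogen. At the saddle point the reacting atoms form a ring of five atoms, and the arrangement is endo.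

How high is the barrier, and which of the several numbers that carry this name is meant? A convention has to be fixed at this point: what follows is electronic energy at ωB97M-V/def2-TZVP on geometries from B3LYP-D3(BJ)/def2-SVP in the gas phase wherever nothing else is named, with each barrier counted from the separated molecules. For the closing of the ring the calculation finds an 11.8 kcal/mol barrier in electronic energy above the separated molecules at ωB97M-V/def2-TZVP//B3LYP-D3(BJ)/def2-SVP in the gas phase.

What does each further kind of energy do to it? With the vibrations at their lowest level included, the same saddle point shows a 13.5 kcal/mol barrier in electronic energy with zero-point energy above the separated molecules at ωB97M-V/def2-TZVP//B3LYP-D3(BJ)/def2-SVP in the gas phase. The next kind brings a 12.8 kcal/mol barrier in enthalpy above the separated molecules at ωB97M-V/def2-TZVP//B3LYP-D3(BJ)/def2-SVP in the gas phase. Then comes the free energy, where the computed value is a 26.4 kcal/mol barrier in free energy (harmonic, 1 atm) above the separated molecules at ωB97M-V/def2-TZVP//B3LYP-D3(BJ)/def2-SVP in the gas phase. With the soft vibrations handled differently, one finds a 27.1 kcal/mol barrier in free energy (low modes after Grimme, 1 atm) above the separated molecules at ωB97M-V/def2-TZVP//B3LYP-D3(BJ)/def2-SVP in the gas phase.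

The standard state of a free energy for dissolved species is a concentration of one mole per litre for each of them, in place of a gas at atmospheric pressure. Quoted for that state, the step has a 24.5 kcal/mol barrier in free energy (harmonic, 1 M) above the separated molecules at ωB97M-V/def2-TZVP//B3LYP-D3(BJ)/def2-SVP in the gas phase, or, with the other treatment of the soft modes, a 25.2 kcal/mol barrier in free energy (low modes after Grimme, 1 M) above the separated molecules at ωB97M-V/def2-TZVP//B3LYP-D3(BJ)/def2-SVP in the gas phase.

From where is all this counted, and is there a second starting point? For the ring closure the optimised structures yield a 17.2 kcal/mol barrier in electronic energy above the complex of the two partners at ωB97M-V/def2-TZVP//B3LYP-D3(BJ)/def2-SVP in the gas phase. Beside it stands a 20.7 kcal/mol barrier in free energy (harmonic, 1 atm) above the complex of the two partners at ωB97M-V/def2-TZVP//B3LYP-D3(BJ)/def2-SVP in the gas phase.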